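`C/[N+:7]([O-:5])=[CH:3]/C1CC1.O=C1OC[CH:8]=[CH:9]1>>C[N:7]1[O:5][C@@H:8]2COC(=O)[C@@H:9]2[C@@H:3]1C1CC1`

`C/[CH:3]=[N+:7](/C)[O-:5].O=C1OC[CH:8]=[CH:9]1>>C[C@H:3]1[N:7](C)[O:5][C@H:8]2COC(=O)[C@@H:9]12`

The two reactions shown share their class: either one, taken from left to right as drawn, is a 1,3-dipolar cycloaddition of a nitrone to an alkene.

The cyclopropyl member and the methyl member share their alkene, `O=C1OC[CH:8]=[CH:9]1`, a five-membered lactone. Its ring double bond joins C8 to C9, with C9 attached to the carbonyl carbon and C8 to the ring methylene. On the left-hand side of each reaction this alkene stands beside a nitrone: `C/[N+:7]([O-:5])=[CH:3]/C1CC1` in the cyclopropyl member and `C/[CH:3]=[N+:7](/C)[O-:5]` in the methyl member. In each nitrone, N7 carries a positive formal charge and a double bond to C3, and O5, bonded to N7, carries a negative formal charge. The right-hand side of each reaction is one neutral molecule: `C[N:7]1[O:5][C@@H:8]2COC(=O)[C@@H:9]2[C@@H:3]1C1CC1` in the cyclopropyl member and `C[C@H:3]1[N:7](C)[O:5][C@H:8]2COC(=O)[C@@H:9]12` in the methyl member. Two bonds form, C3-C9 and O5-C8. C3-N7 drops to a single bond, and C9-C8 drops to a single bond. The new ring of the right-hand side is five-membered and fused to the lactone. The one group changed is the substituent on C3: cyclopropyl in the cyclopropyl member, methyl in the methyl member. On both sides of each reaction this group stands directly on C3, the atom shared by C3-C9 and C3-N7.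

Either member's reaction energy is a difference between the separate, relaxed molecules of the two sides: right-hand side less left-hand side; a difference of 1.0 kcal/mol or less is too close to call; above that, the lower reaction energy is the more negative or less positive one; only the level changes; the reaction energies stay electronic and in the gas phase; structures are not part of the comparison: reactants and products are those optimised at B3LYP-D3(BJ)/def2-SVP for both levels.

At B3LYP-D3(BJ)/def2-SVP, -29.5 kcal/mol is computed as the reaction energy of the cyclopropyl member, -29.1 kcal/mol as that of the methyl member: too close to call, the difference being 0.4 kcal/mol.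

The reaction energies at ωB97M-V/def2-TZVP are -33.2 kcal/mol (the cyclopropyl member) and -32.1 kcal/mol (the methyl member), so that the cyclopropyl member lies 1.1 kcal/mol lower.

The difference, the methyl member's reaction energy less the cyclopropyl member's, is itself a reaction energy: that of a formal exchange, the methyl member's reaction run forwards and the cyclopropyl member's run backwards.

Putting ωB97M-V/def2-TZVP in place of B3LYP-D3(BJ)/def2-SVP shifts the cyclopropyl member's reaction energy by -3.7 kcal/mol and the methyl member's by -3.0 kcal/mol; the difference was +0.4 kcal/mol and becomes +1.1 kcal/mol: a change of 0.7 kcal/mol.

For 534 counted pairs from 643 reactions of the class, the median sizes are 3.7 kcal/mol for the shift of a reaction energy and 0.8 kcal/mol for the change of a difference; in eight pairs out of ten the change stays at 1.6 kcal/mol or less; ranking is possible at B3LYP-D3(BJ)/def2-SVP for 385 pairs: at ωB97M-V/def2-TZVP the ranking comes out the same in 341, opposite in 1, too close to call in 43; this pair is one of the pairs counted for the class.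

On a further pair from this class, the difference at B3LYP-D3(BJ)/def2-SVP is kept as the estimate at ωB97M-V/def2-TZVP, with 1.6 kcal/mol either way covering eight cases out of ten; the ranking is kept in 341 of 385 ranked pairs; one reaction energy alone shifts by 3.7 kcal/mol in the median, at least double the 0.8 kcal/mol of a difference; the accuracy of either level is not what these counts test.

This pair's own difference changes by 0.7 kcal/mol between the two settings, within the rule's 1.6 kcal/mol; the call is too close at B3LYP-D3(BJ)/def2-SVP; at ωB97M-V/def2-TZVP the lower reaction energy belongs to the cyclopropyl member.

How often such an estimate holds was counted on some computed cases of the class; for further cases it may hold less often.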